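Start at the fluorine end of `[cH:6]1sc2nc(n[n:7]2[c:4]1-[c:3]1[cH:8]cc(Cl)c[c:5]1[Cl:2])-c1cc(F)c(cc1Cl)Cl`, molecule A. A benzene ring carrying one fluorine and two chlorines hangs on a five-membered ring with three nitrogens. That ring shares an edge with a second five-membered ring holding sulfur, and C4 of this second ring carries, through C3, a benzene ring with two chlorines.

Now start at the propyl end of `[cH:11]1[c:15]2c(c(N(CCC)CCC)c(n1)C)cc[cH:9][c:16]2-[c:13]1[c:10](Cl)cc(c[cH:14]1)Cl`, molecule B. A nitrogen with two propyl chains sits on a pyridine ring, next to the carbon holding a methyl group. That pyridine ring is fused to a benzene ring, and C16 of the benzene ring carries, through C13, another benzene ring with two chlorines.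

The step, each time, is a turn about the bond that joins two aromatic rings, through the flat form. The outer ring of each carries its chlorines at the same positions, while C4 sits in a five-membered ring and C16 in a six-membered ring. A neural network potential named OrbMol v2 yielded both geometries and energies.

Read molecule A first, noting that the sulfur is bonded to C6. Next to the axis of molecule A, N7 belongs to a fused ring, C6 bears a hydrogen, C5 bears a chlorine and C8 bears a hydrogen. At the saddle point C5 of molecule A faces C6 and C8 faces N7. At the transition state the twist about C3-C4 of molecule A comes to 1°; it is about 40° before the turn and about 40° after the turn. Where C5 of molecule A passes C6, the nearest approach is Cl2···H6 at 2.39 Å. Barriers count from the starting form, in gas-phase electronic energy. The calculation shows a saddle point 2.4 kcal/mol above the start for molecule A. Each barrier comes from one starting conformer only. The end minus the start of molecule A comes to 0.3 kcal/mol, and the two count as level.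

Now take molecule B, where the pyridine carbon holding H11 is bonded to C15. Around C16-C13 of molecule B, C15 belongs to a fused ring, C9 bears a hydrogen, C10 bears a chlorine and C14 bears a hydrogen. At the saddle point C15 of molecule B faces C14 and C9 faces C10. The twist of one ring against the other of molecule B reads 12° at the transition state, against about 75° before the turn and about 75° after the turn. On the edge where C15 of molecule B faces C14, the closest contact at the transition state is H11···H14 at 1.69 Å. The same treatment finds a climb of 22.5 kcal/mol to the saddle point for molecule B. The end minus the start of molecule B comes to 0.2 kcal/mol, and the two count as level.

Molecule A passes over a barrier 20.1 kcal/mol lower than that of molecule B. The sulfur and the fluorinated ring belong to A alone, and the propyl chains, methyl group and pyridine nitrogen to B alone. These molecules differ in more than the groups next to the axis. Keep both drawings side by side when you read these figures. Each molecule has one located saddle point here, and others may exist. I am filing the pair together for our next design round. The potential imitates ωB97M-V in def2-TZVPD.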